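Notes on one step, read from the drawings. The reactants are `CC/[NH+]=[C-]/N` and `CCC`; the product is `CCNC(N)C(C)C`. With labels: `CC/[NH+:9]=[C-:8]/[NH2:3].C[CH2:6]C>>CC[NH:9][CH:8]([NH2:3])[CH:6](C)C`. C8 is the carbon drawn with a formal negative charge. It has two nitrogen neighbours: N9, which carries the ethyl group, one hydrogen and the formal positive charge, and N3, a plain amino nitrogen. In the other reactant, C6 is the middle carbon, with two methyl groups on it, and H6 is one of its hydrogens.

What has to change? C6-H6 breaks. C8-H6 forms and C8-C6 forms. Both new bonds go to the same carbon, so C8, C6 and H6 make up a ring of three atoms at the saddle point, and the product is one molecule with C8 bonded to four atoms.

Now the blind forecast, made from the structures alone. The forecaster reasoned that both nitrogens would feed their lone pairs into the empty orbital on C8. It reasoned that C8 should therefore have a weak pull on the hydrogen of a plain alkane. The forecaster argued that the amino groups would also have to give up conjugation as C8 becomes pyramidal, so it expected a high barrier. On geometry, the forecaster pictured the hydrogen shifting toward C8 with the carbon-carbon bond closing only as that shift is completed. It expected C6-H6 to be stretched beyond a normal length, and it expected C8 and C6 to be far apart. The forecaster concluded that the breaking of C6-H6 would be further advanced than the formation of C8-C6.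

How long are the three bonds at the saddle point? The calculation gives 1.12 Å for C8-H6 and 2.48 Å for C8-C6 and 1.76 Å for C6-H6 at the transition state. On the carbon-carbon distance: the forecast of 2.35 Å for C8-C6 is 0.13 Å shorter than the calculated value and counts as a hit. On the breaking bond: the forecast of 1.42 Å for C6-H6 is 0.34 Å shorter than the calculated value.

How far has each bond come? A convention to note here: bond orders are Wiberg bond orders in the IAO basis and charges are IAO charges, at B3LYP-D3(BJ)/def2-SVP on the data set's geometries. The calculation finds that C8-H6 has made 84% of its change in bond order at the transition state, and C6-H6 has made 85% of its change in bond order. For the carbon-carbon bond, C8-C6 has made 46% of its change in bond order. In bond orders, the bond order of C8-H6 at the transition state, 0.78, is larger than that of C8-C6, 0.43. On the breaking bond against the carbon-carbon bond: the blind forecast that C6-H6 would be further along than C8-C6 at the transition state holds: at the transition state, C8-C6 is less advanced than C6-H6. Averaged, the three forming and breaking bonds have made 72% of their change in bond order on average at the transition state, and this is a late transition state.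

What about the two nitrogens? Both bonds from C8 to nitrogen are counted among the changing ones by bond order; the calculation gives a C8-N9 bond order of 1.25 at the transition state and a C8-N3 bond order of 1.23.

Where does the charge sit in the three-atom ring? The calculation gives a charge of -0.30 e on C6, a charge of 0.18 e on H6 and a charge of 0.03 e on C8.

Now the energies. Convention: barriers are counted from the separate reactants, each as the data set optimised it on its own; unless something else is named they are given in electronic energy, in the gas phase, at B3LYP-D3/TZVP. The saddle point and the energies, at B3LYP-D3/TZVP, come from the RGD1 data set, which assigned the saddle point to this reaction with a trained classifier and reports no path followed from it at a DFT level; ours, on the data set's geometries, are the bond orders and charges, at B3LYP-D3(BJ)/def2-SVP. For the forward direction the calculation gives a barrier in electronic energy at B3LYP-D3/TZVP in the gas phase (above the separate reactants, each as the data set optimised it on its own) that comes to 40.8 kcal/mol. On the barrier height: the blind forecast of 38.0 kcal/mol for the barrier in electronic energy at B3LYP-D3/TZVP in the gas phase (above the separate reactants, each as the data set optimised it on its own) lies 2.8 kcal/mol under the calculated value. Comparing the two sides, the calculation gives a reaction energy in electronic energy at B3LYP-D3/TZVP in the gas phase (between the molecules of the two sides, each as the data set optimised it on its own) that comes to -26.5 kcal/mol. For the way back, the calculation gives a 67.3 kcal/mol reverse barrier in electronic energy at B3LYP-D3/TZVP in the gas phase (above the product as the data set optimised it on its own).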